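`CO[C:2]([CH:5]=[CH2:3])=[CH2:6].COC(=O)[C:8](F)=[CH2:4]`

Look at the ring of six reacting atoms at the saddle point, C3, C5, C2, C6, C4 and C8, as you read this reaction from left to right: `CO[C:2]([CH:5]=[CH2:3])=[CH2:6].COC(=O)[C:8](F)=[CH2:4]>>COC(=O)[C@@:8]1(F)[CH2:3][CH:5]=[C:2](OC)[CH2:6][CH2:4]1`. The step drawn here, read from left to right, is a Diels-Alder reaction.

What do the structures tell you? Two bonds form, C3-C8 and C6-C4. C5-C2 rises to a double bond. C3-C5 drops to a single bond, C2-C6 drops to a single bond, and C8-C4 drops to a single bond. The drawn product has a ring of six carbons, with the methoxy group on C2 and both the fluorine and the ester group on C8. The transition state is endo, with methoxycarbonyl as the reference group, and s-cis.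

Where was it found? The saddle point and the minima on both sides were optimised at B3LYP-D3(BJ)/def2-SVP in the gas phase, and every other level you meet here is a single point on those geometries. That leaves two questions open for you. What does each other level do to the barrier? And how high does the barrier stand at each of them?

Unless something else is named, an energy here is an electronic energy at B3LYP-D3(BJ)/def2-SVP in the gas phase, and a barrier is counted from the separated molecules.

Start with the level that keeps the basis set of the geometry's own level: set against B3LYP-D3(BJ)/def2-SVP, ωB97X-D/def2-SVP//B3LYP-D3(BJ)/def2-SVP raises the barrier, counted from the separated molecules, by 5.1 kcal/mol, both in electronic energy in the gas phase. Its partner with another basis set comes next: set against B3LYP-D3(BJ)/def2-SVP, ωB97X-D/6-311+G(d,p)//B3LYP-D3(BJ)/def2-SVP raises the barrier, counted from the separated molecules, by 7.6 kcal/mol, both in electronic energy in the gas phase. Then take a level with a different name: set against B3LYP-D3(BJ)/def2-SVP, PBE0-D3(BJ)/def2-TZVP//B3LYP-D3(BJ)/def2-SVP raises the barrier, counted from the separated molecules, by 2.7 kcal/mol, both in electronic energy in the gas phase. The last of the four has its own name and its own basis set: set against B3LYP-D3(BJ)/def2-SVP, M06-2X/6-31G(d)//B3LYP-D3(BJ)/def2-SVP raises the barrier, counted from the separated molecules, by 4.3 kcal/mol, both in electronic energy in the gas phase.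

How high, then, is the barrier itself? You begin from a barrier of 10.1 kcal/mol above the separated molecules, in electronic energy at B3LYP-D3(BJ)/def2-SVP in the gas phase. For the level that shares the geometry's basis set, you read a barrier of 15.2 kcal/mol above the separated molecules, in electronic energy at ωB97X-D/def2-SVP//B3LYP-D3(BJ)/def2-SVP in the gas phase. Its partner has a barrier of 17.7 kcal/mol above the separated molecules, in electronic energy at ωB97X-D/6-311+G(d,p)//B3LYP-D3(BJ)/def2-SVP in the gas phase. The third of the four comes to a barrier of 12.8 kcal/mol above the separated molecules, in electronic energy at PBE0-D3(BJ)/def2-TZVP//B3LYP-D3(BJ)/def2-SVP in the gas phase. And the calculation closes with a barrier of 14.4 kcal/mol above the separated molecules, in electronic energy at M06-2X/6-31G(d)//B3LYP-D3(BJ)/def2-SVP in the gas phase.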